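Two bonds have to be made in `[CH:6]#[N+:5][NH-:1].CC(C)C[C:3]1=[CH:4]CCC1>>CC(C)C[C@:3]12CCC[C@H:4]1[CH:6]=[N:5][NH:1]2`: C6-C4 and N1-C3. None has to be broken outright.

The step drawn here, read from left to right, is a 1,3-dipolar cycloaddition of a nitrile imine to an alkene.

What else changes in the drawing? On the left N1 carries a formal negative charge and N5 a formal positive one, and on the right both charges are gone. C4-C3 is the double bond of the ring on the left, and it drops to a single bond. C6-N5 is drawn triple on the left and double on the right. N1 ends up on C3, the ring carbon with the branched alkyl chain, and C6 ends up on C4, the ring carbon with a hydrogen. The product has a new ring of five atoms, N1, N5, C6, C4 and C3, fused at C4-C3 to the ring of five carbons already there.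

Where do the structures of the path come from? The saddle point, where the reacting atoms form a ring of five atoms, and the minima on both sides were optimised at B3LYP-D3(BJ)/def2-SVP. Every other level is a single point on those geometries.

What does a change of level do to the barrier of this step, and how high is that barrier at each level? The setting, unless another is named: electronic energy, B3LYP-D3(BJ)/def2-SVP, the gas phase, with a barrier measured from the separated molecules.

Take the shifts first, for this one saddle point. With the functional kept and the basis set changed, set against B3LYP-D3(BJ)/def2-SVP, B3LYP-D3(BJ)/def2-TZVP//B3LYP-D3(BJ)/def2-SVP raises the barrier, counted from the separated molecules, by 2.7 kcal/mol; both barriers are in electronic energy in the gas phase. With functional and basis set both changed, set against B3LYP-D3(BJ)/def2-SVP, ωB97M-V/def2-TZVP//B3LYP-D3(BJ)/def2-SVP raises the barrier, counted from the separated molecules, by 3.7 kcal/mol; both barriers are in electronic energy in the gas phase. A third functional comes next, again with a new basis set: set against B3LYP-D3(BJ)/def2-SVP, ωB97X-D/def2-TZVP//B3LYP-D3(BJ)/def2-SVP raises the barrier, counted from the separated molecules, by 5.6 kcal/mol; both barriers are in electronic energy in the gas phase.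

How high, then, is the barrier level by level? One set of structures, the saddle point and the minima on both sides as optimised at B3LYP-D3(BJ)/def2-SVP, gives a barrier in electronic energy above the separated molecules in the gas phase of 4.8 kcal/mol at B3LYP-D3(BJ)/def2-SVP, 3.7 kcal/mol at B3LYP-D3(BJ)/6-31G(d), 7.5 kcal/mol at B3LYP-D3(BJ)/def2-TZVP, 8.5 kcal/mol at ωB97M-V/def2-TZVP and 10.4 kcal/mol at ωB97X-D/def2-TZVP.

Now the product end of the step, taken in the same order of levels. The step comes out with a -62.7 kcal/mol reaction energy at B3LYP-D3(BJ)/def2-SVP in the gas phase, in electronic energy, between the separate, relaxed molecules of the two sides. Beside it stands a -63.7 kcal/mol reaction energy at B3LYP-D3(BJ)/6-31G(d)//B3LYP-D3(BJ)/def2-SVP in the gas phase, in electronic energy, between the separate, relaxed molecules of the two sides. Next in line is a -56.1 kcal/mol reaction energy at B3LYP-D3(BJ)/def2-TZVP//B3LYP-D3(BJ)/def2-SVP in the gas phase, in electronic energy, between the separate, relaxed molecules of the two sides. The two remaining levels give a -67.9 kcal/mol reaction energy at ωB97M-V/def2-TZVP//B3LYP-D3(BJ)/def2-SVP in the gas phase, in electronic energy, between the separate, relaxed molecules of the two sides and a -65.2 kcal/mol reaction energy at ωB97X-D/def2-TZVP//B3LYP-D3(BJ)/def2-SVP in the gas phase, in electronic energy, between the separate, relaxed molecules of the two sides.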